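`c1coc([C@H:2]([F:8])[CH2:1][SiH3:9])n1`

Which bonds are made and broken among Si9, C1, C2 and F8 in `c1coc([C@H:2]([F:8])[CH2:1][SiH3:9])n1>>[F:8][SiH3:9].c1coc([CH:2]=[CH2:1])n1`? As drawn, from left to right, this step is a four-centre beta-elimination of a 2-substituted ethylsilane. On the product side Si9-F8 is a new bond, and Si9-C1 and C2-F8 are gone. F8 passes from C2 to Si9, and C1-C2 rises to a double bond. The reactant has F8 and Si9 on neighbouring carbons of a saturated two-carbon chain. C2 is a stereocentre carrying F8, one hydrogen and an oxazole ring, joined through the ring carbon that lies between the ring oxygen and the ring nitrogen. C1 is a methylene carbon carrying Si9, and Si9 carries three hydrogens. The two products are separate molecules. One is fluorosilane, in which Si9 carries F8 and three hydrogens. The other is a vinyl oxazole, in which C2 is an alkene carbon carrying the ring and one hydrogen, with no stereocentre there, and C1 is the terminal methylene. A reaction energy is the difference between the separate, relaxed molecules of the two sides; electronic energies in the gas phase are used throughout; only the level of the energy changes: the geometries are those of B3LYP-D3(BJ)/def2-SVP. This step's reaction energy is -19.7 kcal/mol at M06-2X/def2-TZVP and -17.5 kcal/mol at ωB97M-V/def2-TZVP; the shift is +2.2 kcal/mol. Over 158 counted steps of this class, the shift has its median at +1.1 kcal/mol; +0.2 kcal/mol to +2.1 kcal/mol holds eight of ten; this step is among those counted and lies over that span. With a further step of this class in hand, the estimate of the reaction energy at ωB97M-V/def2-TZVP is the value at M06-2X/def2-TZVP plus 1.1 kcal/mol, give or take 1.0 kcal/mol (how far the span above reaches from its median); the margin is on the shift between the two levels alone, not on how accurate either level is. On this step: -19.7 kcal/mol plus 1.1 kcal/mol gives -18.6 kcal/mol; the value computed at ωB97M-V/def2-TZVP is -17.5 kcal/mol, a gap of 1.1 kcal/mol, outside the margin.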